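Here is the step on the board: `C[C@H:8](C1CCC1)[OH:5].COC[CH:1]=[O:3]>>C[C:8](C1CCC1)=[O:5].COC[CH2:1][OH:3]`.

On the left, C8 carries a methyl group, a four-membered carbon ring, the hydrogen H8 and the oxygen O5, and O5 carries H5. In the partner, the carbonyl carbon C1 carries O3, its own hydrogen and a methylene group that bears a methoxy group. On the right, O5 stands on C8 with a double bond, while C1 carries the former H8, its own hydrogen and O3, and O3 carries the former H5. Reading the two sides against each other, H8-C1 and H5-O3 form, while H8-C8 and O5-H5 break. C8-O5 rises to a double bond, and C1-O3 drops to a single bond.

The step drawn here, read from left to right, is an uncatalysed transfer of two hydrogens from an alcohol to a carbonyl group.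

Let us fix where our structures come from. The saddle point and the minima on both sides are optimised at B3LYP-D3(BJ)/def2-SVP, and M06-2X/def2-TZVP and ωB97X-D/def2-TZVP enter as single points on those geometries. How high does this saddle point stand at each level? And how far apart do the levels place it?

Here the level is B3LYP-D3(BJ)/def2-SVP in the gas phase, energies are told in electronic energy and a barrier is measured from the separated molecules, save where something else is named.

At the level of the optimisation, the calculation arrives at a barrier of 13.4 kcal/mol at B3LYP-D3(BJ)/def2-SVP in the gas phase, in electronic energy, above the separated molecules. The same saddle point carries a barrier of 20.9 kcal/mol at M06-2X/def2-TZVP//B3LYP-D3(BJ)/def2-SVP in the gas phase, in electronic energy, above the separated molecules. Our remaining entry for it is a barrier of 20.7 kcal/mol at ωB97X-D/def2-TZVP//B3LYP-D3(BJ)/def2-SVP in the gas phase, in electronic energy, above the separated molecules.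

Now we turn to the balance between the two sides of the arrow. The relaxed minima come out with a -8.1 kcal/mol reaction energy at B3LYP-D3(BJ)/def2-SVP in the gas phase, in electronic energy, between the separate, relaxed molecules of the two sides. Beside that entry we write a -8.5 kcal/mol reaction energy at M06-2X/def2-TZVP//B3LYP-D3(BJ)/def2-SVP in the gas phase, in electronic energy, between the separate, relaxed molecules of the two sides. The list closes with a -8.5 kcal/mol reaction energy at ωB97X-D/def2-TZVP//B3LYP-D3(BJ)/def2-SVP in the gas phase, in electronic energy, between the separate, relaxed molecules of the two sides.

Back to the saddle point, with each single-point level taken in turn against the level of the optimisation.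

Set against B3LYP-D3(BJ)/def2-SVP, M06-2X/def2-TZVP//B3LYP-D3(BJ)/def2-SVP raises the barrier, counted from the separated molecules, by 7.5 kcal/mol; both barriers are in electronic energy in the gas phase.

For the remaining level, set against B3LYP-D3(BJ)/def2-SVP, ωB97X-D/def2-TZVP//B3LYP-D3(BJ)/def2-SVP raises the barrier, counted from the separated molecules, by 7.3 kcal/mol; both barriers are in electronic energy in the gas phase.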